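`CC(C)(C)[C@H:4]1[C:7](=O)[CH:5]=[C:3]1C(F)(F)F`

No bond has to be made between separate atoms, and one bond has to be broken: C7-C4 breaks, and the ring opens between the carbonyl carbon C7 and the ring carbon C4. Three bonds change their drawn order along the same carbon skeleton: C7-C5 rises to a double bond, C3-C4 rises to a double bond, and C5-C3 drops to a single bond. The whole reaction reads `CC(C)(C)[C@H:4]1[C:7](=O)[CH:5]=[C:3]1C(F)(F)F>>CC(C)(C)/[CH:4]=[C:3](/C(F)(F)F)[CH:5]=[C:7]=O`.

The starting material `CC(C)(C)[C@H]1C(=O)C=C1C(F)(F)F` is a ketone built on a four-membered carbon ring, and that ring holds one carbon-carbon double bond. With its labels it is `CC(C)(C)[C@H:4]1[C:7](=O)[CH:5]=[C:3]1C(F)(F)F`. The ring runs from C4 to C7, on to C5, on to C3 and back to C4. C7 carries the carbonyl oxygen. C5 carries one hydrogen. C3 carries the trifluoromethyl group and stands next to C4. C4 carries the tert-butyl group and one hydrogen, and it is the one stereogenic carbon as drawn. The bond that breaks therefore has the carbonyl carbon at one end and the carbon with the tert-butyl group at the other.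

The product `CC(C)(C)/C=C(\C=C=O)C(F)(F)F`, with labels `CC(C)(C)/[CH:4]=[C:3](/C(F)(F)F)[CH:5]=[C:7]=O`, is an open chain in which the four carbons stand in the order C4, C3, C5, C7, with the oxygen at the end. The tert-butyl group stays on C4, which keeps its hydrogen. The trifluoromethyl group stays on C3, now doubly bonded to C4 and singly bonded to C5. C5 keeps its hydrogen. C7 ends the chain with two double bonds, one to C5 and one to oxygen. The stereogenic carbon of the ring has given way to a stereogenic double bond, and the tert-butyl and trifluoromethyl groups are drawn on opposite sides of it.

As drawn, this reaction is an electrocyclic ring opening of a cyclobutenone to a vinylketene; a card of that class is counted over 42 such reactions that we have computed ourselves, each with a path that joins its two ends; all of them are computed here along the path that forms the new stereogenic double bond in the (E) form, and have an alkyl group as their varied group. The level is ωB97M-V/def2-TZVP//B3LYP-D3(BJ)/def2-SVP in the gas phase, the energies are electronic, and a barrier counts from the minimum at the reactant end of the path. Eight of ten barriers of the card lie between 25.0 kcal/mol and 33.3 kcal/mol; the median is 29.1 kcal/mol. The card's test on itself: each member is left out in turn and given the median of the others; the mean absolute error is 2.5 kcal/mol, and 48% of the estimates lie within two kcal/mol. For this reaction the estimate, the median of the other members, is 29.1 kcal/mol. Computed for this reaction itself, the barrier is 33.2 kcal/mol. Among the card's barriers this one lies at the upper edge of the span that holds eight of ten. The estimate is 4.1 kcal/mol too low; this miss is larger than the card's mean error, 2.5 kcal/mol. At the saddle point, for C7-C4 the card's middle eight tenths run from 2.09 Å to 2.19 Å, the card's estimate is 2.11 Å, the calculated length 2.16 Å. As judged by how far its bonds have changed, the saddle point is central.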